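Let us put the two structures up: the reactant `C#C[C@H:5]([OH:7])[CH:3]=[O:8]` and the product `C#C[C:5](=[O:7])[CH2:3][OH:8]`. This is what the forecaster could see, along with the list of bonds that change; of energies, lengths and bond orders it saw nothing. We read the drawing ourselves. C5 carries an ethynyl group, the hydrogen H5 and the hydroxyl oxygen O7 with its hydrogen H7, and next to C5 sits the aldehyde carbon C3 with its oxygen O8. Between the two drawings C5-H5 breaks and C3-H5 forms, O7-H7 breaks and O8-H7 forms. The carbonyl group has changed places, from C3 to C5.

Now the reasoning from the structures alone. The forecaster pictured H5 as a hydride bridging the two neighbouring carbons in a three-centre arrangement. It reasoned that H7 would sit in a poorly aligned geometry between the two oxygens. The forecaster argued that moving H7 would relieve the build-up of charge, but that the cost of the bridge would remain. The barrier was therefore expected to be large. The forecaster thought that the size of that barrier should keep the geometry balanced between the two sides, so the transition state was expected to be central. H5 was expected to stand about evenly between C5 and C3. The forecaster judged that H7 would be somewhat more advanced in leaving O7, with its bond to O7 stretched accordingly.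

The saddle point and the energies at B97-D3/def2-mSVP are those of the data set of Grambow, Pattanaik and Green: electronic energies in the gas phase, each side as the set optimised it. The set checked that the motion of the imaginary mode fits the bonds that change and reports no path followed down from the saddle point. Bond orders (Wiberg, IAO basis) and IAO charges are ours, at B3LYP-D3(BJ)/def2-SVP on the set's geometries, as is any energy named at that level. The set lists the step the other way round, so the barrier at the set's level is counted from the set's energies of the saddle point and of the side told here as the reactant.

We go to the geometry of the six-membered ring of reacting atoms. For the bridging hydrogen the optimised saddle point has C5-H5 measuring 1.54 Å at the transition state, beside C5-H5 measuring 1.11 Å in the reactant. On the side of C3 we find C3-H5 measuring 1.31 Å at the transition state, against C3-H5 measuring 1.11 Å in the product. On that length, the blind forecast of 1.40 Å for C3-H5 at the transition state was 0.09 Å too long, which counts as a hit.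

Next the hydroxyl hydrogen. The calculation gives O7-H7 measuring 0.98 Å in the reactant and O7-H7 measuring 1.04 Å at the transition state. The forecast of 1.20 Å for O7-H7 was 0.16 Å too long. Its other neighbour shows O8-H7 measuring 1.71 Å.

How do the bond orders read? For the two bonds to H5: C5-H5 stands at 65% of its change in bond order, and C3-H5 stands at 53% of its change in bond order. For the two bonds to H7: O7-H7 stands at 17% of its change in bond order, and O8-H7 stands at 15% of its change in bond order. Across the two hydrogens, at the transition state, O7-H7 is less advanced than C5-H5, and at the transition state, C3-H5 is further along than O8-H7. The forecaster's guess that H7 would be the more advanced of the two hydrogens does not hold. Over the whole set, on average the four forming and breaking bonds stand at 37% of their change in bond order at the transition state. As to where the saddle point stands between the two sides, the blind forecast that the transition state would be central does not hold: this is an early transition state.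

The energies remain. The step comes with a -6.2 kcal/mol reaction energy. The way back has a reverse barrier of 40.2 kcal/mol above the product. In the forward direction we have a barrier of 34.0 kcal/mol above the reactant. Here the blind forecast of 50.0 kcal/mol for the barrier was 16.0 kcal/mol too high.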